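`C[S@@:1](=[O:8])[S:6][CH2:4]c1cccc(Cl)c1`

A: The ring of five reacting atoms at the saddle point runs through H4, O8, S1, S6 and C4, in the step `C[S@@:1](=[O:8])[S:6][CH2:4]c1cccc(Cl)c1>>C[S:1][OH:8].Clc1cccc([CH:4]=[S:6])c1`.

B: Which bonds change in that ring?

A: H4 passes from C4 to O8: the H4-O8 bond forms and H4-C4 breaks. S6-S1 breaks as well. C4-S6 rises to a double bond, and S1-O8 drops to a single bond.

B: What stays outside the ring?

A: The methyl group on S1 and the chlorinated benzene ring on C4.

B: One molecule becomes two, then. What is the step called?

A: The step drawn here, read from left to right, is a syn elimination of a thiosulfinate over five centres, giving a thiocarbonyl compound and a sulfenic acid.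

B: Where do the geometries come from?

A: The saddle point and the minima on both sides were optimised at B3LYP-D3(BJ)/def2-SVP. Every other level here is a single point on those geometries.

B: How high is the barrier at the geometry's own level, and what separates the two sides? How far do those numbers differ from level to level?

A: The level is B3LYP-D3(BJ)/def2-SVP in the gas phase and the energies are given in electronic energy, unless something else is named; a barrier is counted from the reactant at its lowest located minimum. On that footing the step has a barrier of 14.8 kcal/mol in electronic energy above the reactant at its lowest located minimum at B3LYP-D3(BJ)/def2-SVP in the gas phase. It comes with a reaction energy of 13.6 kcal/mol in electronic energy between the separate, relaxed molecules of the two sides at B3LYP-D3(BJ)/def2-SVP in the gas phase.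

B: Start the single points with M06-2X/6-31G(d). What does it say?

A: This single point yields a barrier of 20.0 kcal/mol in electronic energy above the reactant at its lowest located minimum at M06-2X/6-31G(d)//B3LYP-D3(BJ)/def2-SVP in the gas phase. For the two sides it yields a reaction energy of 11.8 kcal/mol in electronic energy between the separate, relaxed molecules of the two sides at M06-2X/6-31G(d)//B3LYP-D3(BJ)/def2-SVP in the gas phase. Set against B3LYP-D3(BJ)/def2-SVP, M06-2X/6-31G(d)//B3LYP-D3(BJ)/def2-SVP raises the barrier, counted from the reactant at its lowest located minimum, by 5.2 kcal/mol, both in electronic energy in the gas phase.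

B: And with M06-2X/6-311+G(d,p)?

A: There the step has a barrier of 19.0 kcal/mol in electronic energy above the reactant at its lowest located minimum at M06-2X/6-311+G(d,p)//B3LYP-D3(BJ)/def2-SVP in the gas phase. The two sides stand at a reaction energy of 9.1 kcal/mol in electronic energy between the separate, relaxed molecules of the two sides at M06-2X/6-311+G(d,p)//B3LYP-D3(BJ)/def2-SVP in the gas phase. Set against B3LYP-D3(BJ)/def2-SVP, M06-2X/6-311+G(d,p)//B3LYP-D3(BJ)/def2-SVP raises the barrier, counted from the reactant at its lowest located minimum, by 4.2 kcal/mol, both in electronic energy in the gas phase.

B: That leaves M06-2X/def2-TZVP.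

A: The saddle point now stands at a barrier of 23.2 kcal/mol in electronic energy above the reactant at its lowest located minimum at M06-2X/def2-TZVP//B3LYP-D3(BJ)/def2-SVP in the gas phase. The two sides come to a reaction energy of 17.5 kcal/mol in electronic energy between the separate, relaxed molecules of the two sides at M06-2X/def2-TZVP//B3LYP-D3(BJ)/def2-SVP in the gas phase. Set against B3LYP-D3(BJ)/def2-SVP, M06-2X/def2-TZVP//B3LYP-D3(BJ)/def2-SVP raises the barrier, counted from the reactant at its lowest located minimum, by 8.4 kcal/mol, both in electronic energy in the gas phase.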